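`c1ccc([N+:6](=[CH2:4])[O-:9])cc1.C[C:7]#[C:8]Br`

Five atoms make up the ring in which the bonds change: C4, N6 and O9 of `C=[N+]([O-])c1ccccc1`, and C7 and C8 of `CC#CBr`. In the labelled form, `c1ccc([N+:6](=[CH2:4])[O-:9])cc1`, the methylene carbon C4 is drawn with a double bond to N6, which carries a formal positive charge, the phenyl ring and the negatively charged oxygen O9. In `C[C:7]#[C:8]Br` the triple bond joins C7, which bears the methyl group, to C8, which bears the bromine atom. The product `C[C:7]1=[C:8](Br)[O:9][N:6](c2ccccc2)[CH2:4]1` contains a ring of five members in which C4 is bonded to C7 and O9 to C8.

Reading the two sides against each other gives the list of changes. Two bonds form: C4-C7 is a new bond between the methylene carbon and the methyl-bearing alkyne carbon, and O9-C8 is a new bond between the oxygen and the bromine-bearing carbon. C4-N6 drops to a single bond. The triple bond of the alkyne is drawn as a double bond in the product, and both formal charges are gone.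

The drawn structures leave several things open. Where on the path does the transition state lie? How far have the two new bonds come there? Do the bonds change in one stage or in several? How high is the barrier?

Two conventions are needed for the walk along the path. For the electronic description, bond orders are Wiberg bond orders in the IAO basis and charges are IAO charges. For the energies, unless something else is named, an energy here is an electronic energy at B3LYP-D3(BJ)/def2-SVP in the gas phase, and a barrier is counted from the complex of the two partners.

The walk starts near the reactant end, and the thing to look at there is the separation of the two atom pairs that are to be joined. In the calculation, at 26% of the stretch of the path in which the bonds change the electronic energy at B3LYP-D3(BJ)/def2-SVP in the gas phase is 11.9 kcal/mol above the complex of the two partners, with C4-C7 at 2.43 Å (bond order 0.17), O9-C8 at 2.30 Å (0.16).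

The next matter is the position of the saddle point on this scale. According to the computed path, the transition state lies at 37% of the stretch of the path in which the bonds change. Judged by how far the bond changes have come, the transition state is early. As for the two new bonds, at the transition state, C4-C7 and O9-C8 are about equally far along.

How high does the energy stand at that point? The saddle point corresponds to a 13.1 kcal/mol barrier in electronic energy above the complex of the two partners at B3LYP-D3(BJ)/def2-SVP in the gas phase. A single-point energy on the same geometries yields a 16.5 kcal/mol barrier in electronic energy above the complex of the two partners at ωB97M-V/def2-TZVP//B3LYP-D3(BJ)/def2-SVP in the gas phase.

Beyond the saddle point the question is where each new bond passes the middle of its change. For the carbon-carbon bond, C4-C7 reaches half of its change at 51% of the stretch of the path in which the bonds change. For the carbon-oxygen bond, O9-C8 reaches half of its change at 59% of that stretch. On the number of stages, along the path the bonds change in one stage.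

What remains is the product side of the stretch, where the lengths and bond orders of the same two contacts are again the quantities to read, along with the energy relative to the starting complex. On this side, at 74% of the stretch of the path in which the bonds change the electronic energy at B3LYP-D3(BJ)/def2-SVP in the gas phase is 9.6 kcal/mol below the complex of the two partners, with C4-C7 at 1.77 Å (bond order 0.80), O9-C8 at 1.79 Å (0.70).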